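What bonds change in the step `C[C@@H](CO)[NH:1][CH:9]=O>>C[C@@H](CO)[N:1]=[C:9]=O.[H][H]`, and what barrier does the calculation give for it? H1-H9 has to be made, while C9-H9 and N1-H1 have to be broken, and N1-C9 rises to a double bond. What is called its class here: steps of two public data sets, computed anew, whose bonds form, break and change in order between the same elements and in the same pattern as this one's. The reactant `C[C@@H](CO)[NH:1][CH:9]=O` is a secondary formamide with an open chain, and it is a single molecule: the step has one reactant and two products, `C[C@@H](CO)[N:1]=[C:9]=O` and `[H][H]`. N1 is the amide nitrogen. It bears H1, C9 and a stereocentre carbon, and that carbon carries a methyl group, a hydroxymethyl group and a hydrogen of its own. C9 is the formyl carbon. It bears H9, N1 and a doubly bound oxygen. So the two hydrogens that leave stand on neighbouring atoms, H1 on nitrogen and H9 on carbon. None of the bonds of the hydroxyl group, the methyl group or the stereocentre changes in this step, and the carbon-oxygen double bond at C9 is drawn double on both sides. At the saddle point the reacting atoms N1, H1, H9 and C9 form a ring of four atoms. The isocyanate has the new double bond N1-C9: N1 now bears the stereocentre carbon and C9 and has no hydrogen, and C9 bears N1 and oxygen, each by a double bond, and has no hydrogen. H1 and H9 now form a molecule of hydrogen, bonded to each other alone. On geometries from B3LYP-D3(BJ)/def2-SVP throughout: electronic energies in the gas phase, with barriers from the minimum at the reactant end of the path. The barrier of this step: 84.3 kcal/mol at B3LYP/def2-SVP; 84.0 kcal/mol at B3LYP-D3(BJ)/def2-SVP; the move, -0.3 kcal/mol. That move has a median of -0.4 kcal/mol in its class (52 steps computed alike) and runs from -0.8 kcal/mol to -0.1 kcal/mol in eight of ten: this step lies inside that span. A small median move, -0.4 kcal/mol: what counts on a next step of this class computed alike is the allowance, 0.4 kcal/mol around the barrier at B3LYP/def2-SVP with the median added: it held in eight of ten or more of these steps. For this step too the sum came within the allowance: 83.9 kcal/mol, 0.1 kcal/mol from its barrier at B3LYP-D3(BJ)/def2-SVP; without the median added the miss is 0.3 kcal/mol; this step is one of the 52 steps counted.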